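Problem. Take the fragmentation `C[CH:9](C)[CH:4](N)[C:1](N)=O>>C[C:9](C)=[CH:4]N.N[CH:1]=O`, in which one molecule gives an enamine and formamide. How high is the barrier above the reactant, and what is the reaction energy? The convention for the answer comes next. The RGD1 data set gives the saddle point and the energies: electronic energies at B3LYP-D3/TZVP in the gas phase, each side as the set optimised it, each molecule on its own. Ours, on the set's geometries, are the bond orders (Wiberg, IAO basis) and the IAO charges, at B3LYP-D3(BJ)/def2-SVP. The set assigned the saddle point to this reaction with a trained classifier, and it reports no path followed from it at a DFT level.

Solution. What has to be known first is which bonds change, and the drawn structures say it. In the reactant H9 sits on C9, which also carries two methyl groups, and C4 bears the amino group and the carbonyl carbon C1. In the products the former H9 sits on C1. So C1-H9 forms, C9-H9 breaks, C4-C1 breaks, and C4-C9 rises to a double bond. The reacting atoms C1, C4, C9 and H9 make a ring of four atoms at the transition state.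

What would one say without a computer? The forecaster reasoned that a four-centre elimination of this kind should carry a very high barrier. It reasoned that the amino group on C4 could steady positive charge there, that the tertiary C9 should give up its hydrogen with relative ease, and that the new double bond would gain from its substituents and the nitrogen lone pair. The forecaster concluded that the barrier should stand at the low side of the usual range. On the geometry, the forecaster pictured a carbamoyl carbon taking up a proton-like hydrogen, and it expected H9 to sit between the two carbons but closer to C9.

How high is the climb? The saddle point has a barrier above the reactant that comes to 90.0 kcal/mol. The blind forecast of 86.0 kcal/mol for the barrier lies 4.0 kcal/mol under the calculated value. The two sides differ by a 23.0 kcal/mol reaction energy, and the way back has a reverse barrier above the separate products that comes to 67.0 kcal/mol.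

Where is the hydrogen? C9-H9 at the transition state, 1.75 Å, is longer than C1-H9, 1.21 Å. For the new bond, the blind forecast of 1.55 Å for C1-H9 at the transition state is 0.34 Å longer than the calculated value. The forecast of 1.35 Å for C9-H9 is 0.40 Å shorter than the calculated value. How do the two breaking bonds compare? In bond order, the bond order of C4-C1 at the transition state, 0.70, is larger than that of C9-H9, 0.18.

The answer: a barrier of 90.0 kcal/mol above the reactant at B3LYP-D3/TZVP; a reaction energy of 23.0 kcal/mol at B3LYP-D3/TZVP.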